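In `O=C(c1ccc([N+](=O)[O-])cc1)[C@H]1C[C@@H:6]2[N:8]=[N:1][C@H:9]1[CH:2]=[N:7]2>>O=C(c1ccc([N+](=O)[O-])cc1)[C@H]1C[CH:6]=[N:7][CH:2]=[CH:9]1.[N:1]#[N:8]` two bonds have to break, C9-N1 and N8-C6, and no new connection between atoms forms; the other changes are changes of bond order among the same atoms. The reactant, `O=C(c1ccc([N+](=O)[O-])cc1)[C@H]1C[C@H:6]2[N:7]=[CH:2][C@@H:9]1[N:1]=[N:8]2`, is a bicycle whose bridgeheads are C6 and C9, each with one hydrogen. Three bridges of two atoms each join them. The azo bridge runs from C6 through N8 and N1 to C9, with a double bond between the nitrogens. The imine bridge runs from C6 through N7 and C2 to C9, with a double bond between N7 and C2. The third bridge is all carbon: a methylene group on C6 and a methine carbon on C9, and that methine carbon bears a ketone carbonyl whose other side is a para-nitrophenyl ring. Any two bridges close a six-membered ring with the bridgeheads. The azo and imine bridges make up one such ring, and all the bond changes lie on it. Three curved arrows drawn round that ring describe the step. The electron pair of C9-N1 moves between C9 and C2, and C9-C2 rises to a double bond. The pair of the double bond N7-C2 moves between N7 and C6: C6-N7 rises to a double bond and N7-C2 drops to a single bond. The pair of N8-C6 moves between N8 and N1, and N1-N8 rises to a triple bond. The azo bridge leaves as `N#N`. What stays is `O=C(c1ccc([N+](=O)[O-])cc1)[C@@H]1[CH:9]=[CH:2][N:7]=[CH:6]C1`, a six-membered ring of the methine carbon, the methylene carbon, C6, N7, C2 and C9, with one nitrogen in it. Its two double bonds, C6-N7 and C9-C2, are linked through N7-C2. The ketone and the para-nitrophenyl ring stand outside the ring of changes, and no bond of theirs alters. How high is the pass between these structures?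

No structure was relaxed in a solvent: each number there rests on single points at the gas-phase geometries and is set against the gas phase; energies are electronic, at B3LYP-D3(BJ)/def2-SVP, the barrier counted from the minimum at the reactant end of the path; 0.5 kcal/mol or less counts as about the same. The calculation finds a barrier of 7.2 kcal/mol in the gas phase for this loss of dinitrogen. With the conductor-like model, acetonitrile raises the barrier by 1.9 kcal/mol; toluene raises it by 1.1 kcal/mol. With SMD, acetonitrile raises the barrier by 2.5 kcal/mol; toluene raises it by 1.2 kcal/mol. For acetonitrile SMD leaves the barrier 0.6 kcal/mol above the conductor-like model's, the larger of the two gaps between the models. By charge is meant the IAO charge. The labelled atoms are the bridgehead carbons C6 and C9, the imine atoms C2 and N7, and the azo nitrogens N1 and N8; at them C9-N1 and N8-C6 break, C9-C2 and C6-N7 rise to double bonds, N1-N8 rises to a triple bond and N7-C2 drops to a single bond. Signs aside, the labelled atoms bear about as much charge at the transition state as at the reactant end of the path. Of every 100 steps computed alike whose labelled atoms bear about as much charge, signs aside, at the transition state, acetonitrile in the conductor-like model lowers the barrier in 46, leaves it about the same in 36 and raises it in 18: this step is one of the 18 with the higher barrier; in SMD acetonitrile raises this step's barrier.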